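In `COC[C:4]#[N+:3][S-:8].CC(C)N(C)[C:5]#[N:7]>>COC[c:4]1[n:3][s:8][c:5](N(C)C(C)C)[n:7]1`, two bonds have to be made, C4-N7 and S8-C5. In one molecule on the left, C4 carries a methoxymethyl group and is triply bonded to N3, which bears the positive formal charge, while the terminal S8 bears the negative one. In the other molecule, C5 is triply bonded to N7 and attached to an amino nitrogen carrying a methyl and an isopropyl group. C4-N3 and N7-C5, drawn as triple bonds on the left, are ring bonds on the right, where C4, N3, S8, C5 and N7 make up one ring. The step drawn here, read from left to right, is a 1,3-dipolar cycloaddition of a nitrile sulfide to a cyano group.

The saddle point of this step and the minima on both sides were optimised at B3LYP-D3(BJ)/def2-SVP, and every other level discussed here is a single point on those structures. Several questions are open. How high is the barrier at the level of the geometry? What do the other levels make of it? What does the reaction energy come to at each of them? The setting, unless another is named: electronic energy, B3LYP-D3(BJ)/def2-SVP, the gas phase, with a barrier measured from the separated molecules.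

The differences come ahead of the barriers themselves, beginning with the level that keeps the basis set of the geometry. With B3LYP-D3(BJ)/def2-SVP as the reference, B3LYP/def2-SVP//B3LYP-D3(BJ)/def2-SVP gives a barrier, counted from the separated molecules, that is 7.3 kcal/mol higher, in electronic energy in the gas phase. The remaining level carries a different functional and a different basis set. With B3LYP-D3(BJ)/def2-SVP as the reference, ωB97X-D/def2-TZVP//B3LYP-D3(BJ)/def2-SVP gives a barrier, counted from the separated molecules, that is 7.4 kcal/mol higher, in electronic energy in the gas phase.

With the differences in place, the heights themselves can be taken up, in the same order of levels. One set of structures, the saddle point and the minima on both sides as optimised at B3LYP-D3(BJ)/def2-SVP, gives a barrier in electronic energy above the separated molecules in the gas phase of 0.8 kcal/mol at B3LYP-D3(BJ)/def2-SVP, 8.1 kcal/mol at B3LYP/def2-SVP and 8.2 kcal/mol at ωB97X-D/def2-TZVP.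

The energy of the whole step is a separate matter, and it runs from the two molecules on the left to the ring on the right. The calculation arrives at a -61.4 kcal/mol reaction energy at B3LYP-D3(BJ)/def2-SVP in the gas phase, in electronic energy, between the separate, relaxed molecules of the two sides. Next stands a -53.9 kcal/mol reaction energy at B3LYP/def2-SVP//B3LYP-D3(BJ)/def2-SVP in the gas phase, in electronic energy, between the separate, relaxed molecules of the two sides. The last of the three is a -63.3 kcal/mol reaction energy at ωB97X-D/def2-TZVP//B3LYP-D3(BJ)/def2-SVP in the gas phase, in electronic energy, between the separate, relaxed molecules of the two sides.

One further question concerns the zero of the barrier. The separated molecules are one starting point, and the complex of the two partners on the way in is another. How high does the saddle point stand over that complex? The step has a barrier of 12.2 kcal/mol at B3LYP-D3(BJ)/def2-SVP in the gas phase, in electronic energy, above the complex of the two partners. Counted from the complex of the two partners the barrier in electronic energy at B3LYP-D3(BJ)/def2-SVP in the gas phase is 11.4 kcal/mol higher than counted from the separated molecules. Keep basis-set superposition in mind: with a double-zeta basis, partners that sit close use each other's basis functions, so the complex and the saddle point both come out a few kcal/mol too low relative to the separated molecules.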